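A ketone carbonyl group and an aldehyde carbonyl group sit next to each other in the reactant of `O=[C:7](CO)[CH:2]=[O:1]>>O=[C:7](CO)[O+:1]=[CH-:2]`, and a hydroxymethyl group sits on the ketone carbon. Sorted by what happens to the bonds, this step stands with steps that start from one molecule, from two public data sets, recomputed at one level, in which likewise a carbon-oxygen bond forms and a carbon-carbon bond breaks. The class takes in which changing bonds share an atom and leaves out all else in a structure; in size the members go up to 9 non-hydrogen atoms. The reactant is a chain of three carbon atoms with an oxygen atom on each. C7 is the central carbon of that chain: it bears the ketone oxygen, the hydroxymethyl group and C2, and it carries no hydrogen. C2 is the aldehyde carbon, with the only hydrogen among the reacting atoms and a double bond to O1. The carbon of the hydroxymethyl group is bonded to C7, and its hydroxyl oxygen lies outside the set of reacting atoms. The reacting atoms are C7, C2 and O1, and at the saddle point they form a ring of three atoms. In this step C7-O1 forms and C7-C2 breaks. The new bond gives C7 two oxygen atoms of its own, and the chain of three carbon atoms is interrupted: C2 is now attached to the rest of the molecule through O1 alone. O1 bears a formal positive charge, C2 bears a formal negative charge beside its hydrogen, and the molecule as a whole is neutral. Both barriers count from the minimum at the reactant end of the path, at B3LYP-D3(BJ)/def2-SVP, with geometries and harmonic frequencies of that level, as an ideal gas at 298.15 K and 1 atm; in this class one molecule passes through the saddle point. To reach a free energy of activation the electronic barrier is corrected for zero-point energy, for thermal enthalpy and, through minus the temperature times its change, for entropy. For this step the calculation gives 69.0 kcal/mol in electronic energy and 68.0 kcal/mol in free energy: its correction is -1.0 kcal/mol. The class is counted over 44 steps: their median correction is -2.0 kcal/mol, and four in five of them fall between -2.9 kcal/mol and -1.0 kcal/mol; the step told here lies at the upper end of that range. For a further step of the class: its electronic barrier less 2.0 kcal/mol, margin 1.0 kcal/mol: enough in at least four of five counted steps. 69.0 kcal/mol less 2.0 kcal/mol leaves 67.0 kcal/mol; computed: 68.0 kcal/mol; the gap, 1.0 kcal/mol, lies inside the margin.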